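`c1cc(ccc1)NC(N(Cc1cc[c:1]([NH:6][C:5]([C@@H:2](N)C)=[O:4])cc1)CCCC)=O`

Every atom keeps its partners on both sides of this step. The central benzene ring still carries its two arms, opposite each other. The methyl and the amine stay on C2, and the butyl chain and the phenyl urea stay on the far arm. Here is the molecule: `c1cc(ccc1)NC(N(Cc1cc[c:1]([NH:6][C:5]([C@@H:2](N)C)=[O:4])cc1)CCCC)=O`. The moving part is C5-N6, the link from the carbonyl carbon to the nitrogen on the ring. The step is a rotation around the carbon-nitrogen bond of an N-aryl amide. C1 and H6 trade places: C1 is on the side of O4 in the starting form, H6 in the final form. Both energies and geometries were obtained with a neural network potential named OrbMol v2.

Having seen a note on the starting form, the drawing and the kind of step, and no number, the forecaster took the starting form for the usual extended amide and the preferred one. It pictured the aryl ring lying almost in the amide plane beside the carbonyl oxygen, with a weak contact from an ortho hydrogen to O4 and a weak hydrogen bond from H6 to the free amine on C2. It placed the final form clearly higher, reasoning that the ring then sits beside C2 with its methyl and amine, must twist out of plane, and loses both contacts, though anilides tolerate this form fairly well once the ring turns. For the barrier it began from the cost of breaking the overlap between the nitrogen lone pair and the carbonyl in a simple secondary amide. It took some of that cost away because the aryl ring already competes for the lone pair, added a little back for the lost hydrogen bond, and judged the carbonyl's neighbour of little account. At the saddle it pictured N6 pyramidalising and its lone pair leaving conjugation, which stretches the axis C5-N6.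

Now the calculation. Gas-phase electronic energy is meant, measured from the first minimum, except where stated. It gives a 15.5 kcal/mol barrier in electronic energy and a free energy barrier of 14.9 kcal/mol at 298 K and one atmosphere (Grimme's treatment of low modes). The barrier belongs to a single starting conformer. I also note a return barrier of 12.5 kcal/mol in electronic energy. The second minimum sits 3.0 kcal/mol above the first in electronic energy. The free energy of the step at 298 K comes to 3.0 kcal/mol. OrbMol v2 imitates ωB97M-V/def2-TZVPD. What does the axis do? At the top of the barrier C5-N6 is 1.45 Å; it is 1.36 Å in the starting form and 1.38 Å in the final form. And the nitrogen? The sum of the three bond angles at N6 reads about 340° at the top of the barrier, against 360° in the starting form and 356° in the final form. What about the carbonyl carbon's other bonds? C5-O4 measures 1.20 Å at the top of the barrier, against 1.22 Å in the starting form and 1.21 Å in the final form. C5-C2 measures 1.52 Å at the top of the barrier, against 1.54 Å in the starting form and 1.53 Å in the final form. How do the torsions run? The torsion O4-C5-N6-H6 passes from about 180° through 67° at the top of the barrier to about 10°. In the starting form the torsion O4-C5-N6-C1 is about 0°, at the top of the barrier -62°, in the final form about 165°. At the top of the barrier both groups on N6 lean toward O4, one on each face of the carbonyl plane. Only one of the two ways over the top was followed. What else moves? The group joined through C1-N6 turns as well, and a turn about C5-C2 comes with the motion. Now I score the forecast. On the barrier in electronic energy the forecaster named 17.0 kcal/mol, which is 1.5 kcal/mol too high. On the end minus the start in electronic energy the forecaster offered 5.0 kcal/mol, which is 2.0 kcal/mol too high. The guess for the axis at the saddle point, 1.44 Å, was 0.01 Å too short.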